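Student: What happens in `C/N=[C:8](\N)[C:2]#[N:1]>>C/N=[C:8](\N)[N+:1]#[C-:2]`, and how far does the barrier of this step move from one kind of calculation to another?

Tutor: The bond to be made is C8-N1, and the bond to be broken is C8-C2. In this step a carbon-nitrogen bond forms and a carbon-carbon bond breaks; the steps of its class, steps that start from one molecule, taken from two public data sets and computed anew, all share this pattern of bonds between the same elements. Membership goes by the changing bonds and by which of them share an atom, not by what else the molecule bears; the largest member has 10 non-hydrogen atoms. Start with the reactant, `C/N=[C:8](\N)[C:2]#[N:1]`. Its central carbon, C8, carries three groups: an imine nitrogen joined by a double bond, with a methyl group on that nitrogen; an amino group on a single bond; and the cyano group, attached through C2. Within the cyano group, C2 and N1 share a triple bond, and N1 is a terminal atom with no further neighbour. Neither C2 nor N1 bears a hydrogen, and the reactant has no ring and no formal charge. The atom common to both changing bonds is C8. In the product, `[C-:2]#[N+:1]/[C:8](N)=N/C`, the new bond joins C8 to N1: C8 now bears N1 where it bore C2, N1 carries a formal positive charge and stands between C8 and C2, and C2 is a terminal carbon with a formal negative charge, bonded to N1 alone. That end of the product is an isocyano group.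

Barriers from the minimum at the reactant end of the path, in electronic energy, in the gas phase, on geometries optimised at B3LYP-D3(BJ)/def2-SVP. From B3LYP/def2-SVP to B3LYP-D3(BJ)/def2-SVP this step's barrier goes from 55.5 kcal/mol to 55.6 kcal/mol: by +0.1 kcal/mol. The class's own record, 297 steps computed alike: a median move of -0.3 kcal/mol, eight of ten from -1.0 kcal/mol to +0.4 kcal/mol: this step lies inside that span. A small median move, -0.3 kcal/mol: the allowance is what to mind; for a next step computed alike expect the barrier at B3LYP-D3(BJ)/def2-SVP within 0.7 kcal/mol of its barrier at B3LYP/def2-SVP plus the class's median: in the class itself that held for eight of ten or more of the steps. Taken as it is, this step's barrier at B3LYP/def2-SVP misses the one at B3LYP-D3(BJ)/def2-SVP by 0.1 kcal/mol; with the median added the sum reads 55.2 kcal/mol and misses by 0.4 kcal/mol: within the allowance; for this one step adding the median widens the miss. This step belongs to the 297 steps counted.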